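How high is the barrier of this step at copper? An exam answer starts from the drawing, reads off what sits on the metal and which atoms move, settles what stays open, and only then turns to shape and energy.

`[CuH:5]<-1(<-[C:4]2N(c3c(C)cccc3C)C=CN2c2c(cccc2C)C)<-[CH2:3]=[CH:2]1CSc1nc(ns1)NC(Nc1ccc(Br)cc1)=O>>[Cu:5](<-[C:4]1N(C=CN1c1c(cccc1C)C)c1c(cccc1C)C)[C@H:2]([CH3:3])CSc1nc(ns1)NC(Nc1ccc(cc1)Br)=O`

The step is the shift of a hydride from copper to the end carbon of a bound alkene. Cu5 holds H5 and, side-on, the alkene C2-C3. C3 is the end carbon of that alkene and bears hydrogens alone, whereas C2 carries a side chain that passes through a sulfur atom and an aromatic ring of carbon, nitrogen and sulfur, and ends in a bromophenyl urea. At the start Cu5 bears a dixylyl imidazolylidene carbene. As drawn, C3-H5 forms, and Cu5-H5 and Cu5-C3 break. After the step Cu5 stays on C2, now a stereocentre, and C3 ends as a methyl group. The neural network potential OrbMol v2 gave energies and structures; OrbMol v2 aims to copy ωB97M-V/def2-TZVPD, and a small network taught at that level on similar steps corrected energies and geometries alike.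

Which end of the alkene takes the hydride? The direction of addition was set by the drawing and not found by the calculation, and the direction that puts Cu5 on C3 is not covered here. Does another group of the molecule compete for the hydride? Whether the hydride would take another group of the molecule first was not examined. Which spin state applies? All three points were treated as singlets.

How does the shape change on the way up? Cu5-H5 is 1.56 Å before the step and 1.59 Å in the transition state. Cu5-C3 goes from 2.02 Å before the step to 2.01 Å at the saddle. Before the step C2-C3 is 1.38 Å, at the saddle point 1.45 Å. At the saddle point C3-H5 reads 1.59 Å, and Cu5-C4 is 1.91 Å at the saddle point. No bond lengths are given for the end, as too few were checked.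

What, then, do the energies say? The measure is gas-phase electronic energy, from the first minimum. The step climbs over a 13.9 kcal/mol barrier. A single starting conformer underlies the barrier. The step ends 20.3 kcal/mol below its start, with an activation barrier of 34.2 kcal/mol for the way back left behind it. Zero-point energy is not part of the electronic energies, and a hydrogen moves in this step. The other steps of the cycle were not calculated.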